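`c1ccc([C:6]#[N+:3][S-:7])cc1.C1CC1[CH:8]=[CH2:5]`

Two alkenes meet the same partner, `[S-][N+]#Cc1ccccc1`, and they differ in the group on C8 alone. In `C1CC1[CH:8]=[CH2:5]` that group is a three-membered carbon ring, the cyclopropyl member; in `CC(C)O[CH:8]=[CH2:5]` it is an isopropyl group held through oxygen, the isopropoxy member. For the cyclopropyl member the whole reaction is drawn as `c1ccc([C:6]#[N+:3][S-:7])cc1.C1CC1[CH:8]=[CH2:5]>>c1ccc([C:6]2=[N:3][S:7][C@@H:8](C3CC3)[CH2:5]2)cc1`. The new bonds are C6-C5 and S7-C8, so a ring closes, and the isopropoxy reaction closes the same ring. The varied group therefore sits directly on an atom that gains a bond, while C5, its neighbour in the alkene, carries only hydrogens.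

The forecaster reasoned that the alkene would act as the nucleophile and the dipole as the electrophile. The substituent that raises the donor character of the alkene most should then lower the barrier most. The oxygen of the isopropoxy group should push density onto C5 and should stabilize a partial positive charge on C8. A cyclopropyl group was thought to be only a mild donor. The forecaster expected the isopropoxy member to have the lower barrier, and it guessed the size of the gap as well.

Energies are given in electronic energy at ωB97M-V/def2-TZVP//B3LYP-D3(BJ)/def2-SVP in the gas phase and a barrier is counted from the separated molecules, unless something else is named. The blind forecast that the isopropoxy member would have the lower barrier holds: the barrier in electronic energy above the separated molecules at ωB97M-V/def2-TZVP//B3LYP-D3(BJ)/def2-SVP in the gas phase for the cyclopropyl member, 9.6 kcal/mol, is higher than that for the isopropoxy member, 7.8 kcal/mol. For the size of the difference, the blind forecast of 2.5 kcal/mol for the gap by which the isopropoxy member would lie below the other, both barriers taken in electronic energy above the separated molecules at ωB97M-V/def2-TZVP//B3LYP-D3(BJ)/def2-SVP in the gas phase, came out 0.7 kcal/mol too large, which counts as a hit. Across the pair, the barrier in electronic energy above the separated molecules at ωB97M-V/def2-TZVP//B3LYP-D3(BJ)/def2-SVP in the gas phase of the isopropoxy member lies 1.8 kcal/mol below that of the cyclopropyl member. For comparison, the barrier in electronic energy above the separated molecules at B3LYP-D3(BJ)/def2-SVP in the gas phase for the isopropoxy member, 2.6 kcal/mol, is lower than that for the cyclopropyl member, 4.6 kcal/mol. Where the step ends, the reaction energy in electronic energy between the separate, relaxed molecules of the two sides at ωB97M-V/def2-TZVP//B3LYP-D3(BJ)/def2-SVP in the gas phase for the cyclopropyl member, -52.0 kcal/mol, is lower than that for the isopropoxy member, -50.9 kcal/mol.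

Each transition state can now be read atom by atom, starting from the two new bonds. By bond order is meant the Wiberg bond order in the IAO basis, by charge the IAO charge, at B3LYP-D3(BJ)/def2-SVP. At the forming bonds, the two members are about the same in the share of its change in bond order that C6-C5 has made, the share of its change in bond order that S7-C8 has made and the charge on C6, all at the transition state. Along the path, the transition state is early in both members. At C8, the atom bearing the varied group, the charge on C8 at the transition state of the isopropoxy member, 0.10 e, is more positive than that at the transition state of the cyclopropyl member, -0.10 e. Its new partner S7 shows a contrast as well: the charge on S7 at the transition state of the isopropoxy member, -0.08 e, is more negative than that at the transition state of the cyclopropyl member, 0.00 e. At the alkene end, on the atom next to C8, the charge on C5 at the transition state of the cyclopropyl member, -0.33 e, is more positive than that at the transition state of the isopropoxy member, -0.37 e. Does the charge on C5 at the transition state go along with the barrier in this pair?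

In this pair the lower barrier in electronic energy above the separated molecules at ωB97M-V/def2-TZVP//B3LYP-D3(BJ)/def2-SVP in the gas phase goes with the more negative charge on C5 at the transition state.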